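`C[C@:7]12C[C@H](C3CCC3)[C@H:1]([CH:2]=[N:9]1)[N:5]=[N:3]2>>C[C:7]1=[N:9][CH:2]=[CH:1][C@@H](C2CCC2)C1.[N:5]#[N:3]`

`C[C@:7]12C[C@H](C3CC3)[C@H:1]([CH:2]=[N:9]1)[N:5]=[N:3]2>>C[C:7]1=[N:9][CH:2]=[CH:1][C@@H](C2CC2)C1.[N:5]#[N:3]`

One class holds both reactions shown: taken from left to right as drawn, either one is a retro-Diels-Alder loss of dinitrogen from the bridged adduct of an azine and an alkene or allene.

The single change between the two structures is the group on one ring carbon: the cyclobutyl member carries a cyclobutyl group there, and the cyclopropyl member carries a cyclopropyl group. On the left-hand side of each reaction stands one bridged molecule. Its bridgehead atoms, C7 and C1, are linked by three bridges: N3-N5, drawn as a double bond; C2-N9, also drawn as a double bond; and a two-carbon bridge made up of a methylene and the carbon that bears the changed group. On the right-hand side stand two molecules: a six-membered ring containing the nitrogen atom N9, and dinitrogen, formed from N3 and N5. In both members, C7-N3 and N5-C1 break. C7-N9 rises to a double bond, C1-C2 rises to a double bond, and N3-N5 rises to a triple bond, while C2-N9 drops to a single bond. On each side, the changed group sits on the carbon next to C1, and the methylene separates that carbon from C7.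

Two reaction energies within 1.0 kcal/mol of each other are too close to call; otherwise the more negative one is named as the lower; reactants and products keep the structures optimised at B3LYP-D3(BJ)/def2-SVP, at whichever level their energy is computed; the reaction energies compared are electronic ones, for the gas phase; both reaction energies are defined alike: the difference between the separate, relaxed molecules of the two sides, with the left-hand side subtracted.

Taken at B3LYP/def2-SVP, the reaction energy is -36.7 kcal/mol in the cyclobutyl member's case and -35.6 kcal/mol in the cyclopropyl member's: a difference of 1.1 kcal/mol, and the cyclobutyl member lies lower.

At B3LYP-D3(BJ)/def2-SVP, -31.5 kcal/mol is computed as the reaction energy of the cyclobutyl member, -31.5 kcal/mol as that of the cyclopropyl member: to the tenth the two values agree, too close to call.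

The difference, the cyclopropyl member's reaction energy less the cyclobutyl member's, is what a formal exchange would cost or give: the cyclopropyl member's reaction forwards together with the cyclobutyl member's backwards.

As the level changes, the cyclobutyl member's reaction energy shifts by +5.2 kcal/mol, the cyclopropyl member's by +4.1 kcal/mol; the difference reads +1.1 kcal/mol at B3LYP/def2-SVP and 0.0 kcal/mol at B3LYP-D3(BJ)/def2-SVP and so changes by 1.1 kcal/mol.

For this class the count runs over 416 pairs, which draw on 385 reactions: signs aside, the median is 5.3 kcal/mol for a reaction energy's shift and 0.3 kcal/mol for a difference's change, and 0.6 kcal/mol bounds the change in eight pairs out of ten; a lower member is named at B3LYP/def2-SVP in 199 pairs; at B3LYP-D3(BJ)/def2-SVP that member stays lower in 170, gives way in none, and the call is too close in 29; the pairs counted for the class include this pair.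

Given a further pair from this class, estimate the difference at B3LYP-D3(BJ)/def2-SVP by the one at B3LYP/def2-SVP; eight times out of ten the two lie within 0.6 kcal/mol; of the 199 ranked pairs the ranking survives in 170; single reaction energies are shifted at least twice as much, 5.3 kcal/mol against 0.3 kcal/mol in the median; the accuracy of either level is not what these counts test.

For this pair the rule is off by 1.1 kcal/mol, a miss outside the 0.6 kcal/mol that covers eight pairs in ten; the ranking that can be given at B3LYP/def2-SVP, with the cyclobutyl member lower, is too close to call at B3LYP-D3(BJ)/def2-SVP.

How often such an estimate holds was counted on some computed cases of the class; for further cases it may hold less often.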